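Take the groups on the reacting atoms in the reaction as drawn: `C/[N:8]=[N+:1](\C)[N-:5]c1ccccc1F.Br[C:9]#[CH:2]>>C[N:8]1[N:1](C)[N:5](c2ccccc2F)[C:9](Br)=[CH:2]1`. The step drawn here, read from left to right, is a 1,3-dipolar cycloaddition of an azimine to an alkyne. The azimine, `C/[N:8]=[N+:1](\C)[N-:5]c1ccccc1F`, is an open chain of three nitrogens, N8, N1 and N5. N8 at one end carries a methyl group. N1 in the middle carries a second methyl group and the formal positive charge. N5 at the other end carries the formal negative charge and an aryl ring, a benzene ring with a fluorine on the carbon beside the one bonded to N5. N8 and N1 are joined by a double bond as drawn, and N1 and N5 by a single bond. The alkyne, `Br[C:9]#[CH:2]`, is bromoacetylene, a two-carbon molecule with a triple bond between C9 and C2. C9 carries the bromine and C2 carries a hydrogen.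

Two new bonds are drawn between the molecules. N8-C2 forms, joining the nitrogen with the methyl group at the end of the chain to the carbon with the hydrogen. N5-C9 forms, joining the nitrogen with the aryl ring to the carbon with the bromine. N8-N1 drops to a single bond. C2-C9 drops from a triple to a double bond. The product, `C[N:8]1[N:1](C)[N:5](c2ccccc2F)[C:9](Br)=[CH:2]1`, has a new five-membered ring made of N8, N1, N5, C9 and C2, and its drawing has no formal charges. In that ring, N8 and N1 each bear a methyl group, N5 bears the aryl ring, C9 bears the bromine and C2 bears the hydrogen.

Both barriers are electronic energies in the gas phase, counted from the separated molecules, on geometries from B3LYP-D3(BJ)/def2-SVP. The barrier of this step: 10.2 kcal/mol at B3LYP-D3(BJ)/def2-SVP; 14.7 kcal/mol at B3LYP-D3(BJ)/def2-TZVP; the move, +4.5 kcal/mol. That move has a median of +5.2 kcal/mol in its class (255 steps computed alike) and runs from +3.7 kcal/mol to +6.3 kcal/mol in eight of ten: this step lies inside that span. A next step of this class computed alike: its barrier at B3LYP-D3(BJ)/def2-SVP plus the class's median, give or take 1.5 kcal/mol, is what to expect at B3LYP-D3(BJ)/def2-TZVP: it held in eight of ten or more of these steps. This step's own sum, 15.4 kcal/mol, misses its barrier at B3LYP-D3(BJ)/def2-TZVP by 0.7 kcal/mol: within the allowance.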